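A: How high a barrier stands in this step: `[c:3]1(c(cc([C@H]2CC(=NN2C(=O)C)c2c(Br)cccc2)cc1N)OC)[O-:5].c1cc(ccc1[CH2:9][Br:8])F>>C(C)(=O)N1[C@@H](c2cc(N)[c:3]([O:5][CH2:9]c3ccc(cc3)F)c(c2)OC)CC(c2ccccc2Br)=N1.[Br-:8]`?

B: Read the structures before any energy. What is drawn?

A: In kind, the step is an SN2 attack on an alkyl halide by an aryloxide.

B: Which bonds have to change?

A: O5-C9 forms and C9-Br8 breaks: one bond of each kind. O5 is the anionic oxygen of the substrate, and it sits on the ring carbon C3. The ring neighbours of C3 carry a methoxy group on one side and an amino group on the other. C9 is a methylene carbon bonded to Br8 and to a benzene ring, and that ring has fluorine at the opposite position.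

B: The substrate has a bromine of its own. Does it take part?

A: In the drawing, that bromine stays on its aryl ring, which hangs on the five-membered ring. The bromide that appears among the products is Br8.

B: And C3-O5?

A: It is drawn as a single bond on both sides.

B: Then the saddle point. How long are the two reacting bonds there?

A: The optimised transition state has an O5-C9 length of 2.12 Å and C9-Br8 at 2.42 Å in the transition structure. For comparison, the reactant side has C9-Br8 of length 1.99 Å at the reactant end, and the product side has O5-C9 measuring 1.46 Å at the product end. GFN2-xTB gave the Wiberg bond orders and the charges.

B: What are the bond orders at the saddle point, then?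

A: The calculation assigns an O5-C9 bond order of 0.27 at the saddle point and a C9-Br8 bond order of 0.48.

B: You left out the oxygen's bond to the ring. What is its value in that structure?

A: That bond comes out with a C3-O5 bond order of 1.29.

B: Which partner gives electrons?

A: The substrate has given up charge at the transition state, and the fluorobenzyl bromide has taken up charge at the transition state.

B: Back to my opening question, then. What energies are we talking about?

A: Barriers count from the two partners' complex, in gas-phase free energy (298 K and 1 atm, low modes after Grimme), where nothing else is named. The origin of both geometries and energies is OrbMol v2, which is a neural network potential.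

B: And the height?

A: For this step the computed answer is a barrier of 9.7 kcal/mol. A single starting conformer lies behind the barrier. The potential approximates ωB97M-V/def2-TZVPD.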